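A: The step is `CC(=O)C[CH2:5][N+:3]#[C-:1]>>CC(=O)C[CH2:5][C:1]#[N:3]`: C5-C1 has to form and C5-N3 has to break.

B: What is C5 as drawn?

A: It is the methylene carbon at the end of the chain. On the left it is bonded to N3, which carries the formal plus charge of the isocyanide group, and the formal minus charge sits on the terminal carbon, C1. On the right C5 is bonded to C1, and N3 is the terminal atom of a cyano group.

B: What about the neighbours of C1 and N3?

A: On the left, C1 has N3 as its sole neighbour, and N3 has two neighbours, C1 and C5. On the right the roles are swapped: C1 has two neighbours, N3 and C5, and N3 has C1 alone.

B: Does the triple bond change as drawn?

A: It is drawn triple on both sides, between the same two atoms. The formal charges are what disappear: the right-hand structure bears none.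

B: And the ketone end of the chain?

A: The carbonyl carbon is separated from C5 by one unlabelled methylene group. Neither that carbon nor the carbonyl oxygen carries a label, and the methyl group beside them is unlabelled as well. No bond changes there.

B: Does a hydrogen move anywhere?

A: No. C5 bears two hydrogens on both sides, and the other methylene group and the methyl group are drawn alike on both sides. Left and right hold the same atoms, so this is an isomerisation, with one bond formed and one broken.

B: How high is the step?

A: No structure was relaxed in a solvent: each number there rests on single points at the gas-phase geometries and is set against the gas phase; energies are electronic, at B3LYP-D3(BJ)/def2-SVP, the barrier counted from the minimum at the reactant end of the path; 0.5 kcal/mol or less counts as about the same. For the step from the isocyanide to the nitrile, the calculation gives a barrier of 43.7 kcal/mol in the gas phase.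

B: Acetonitrile raises the barrier by 0.9 kcal/mol in the conductor-like model and raises it by 0.2 kcal/mol in SMD: the second counts as about the same as in the gas phase.

A: Toluene raises the barrier by 0.5 kcal/mol in the conductor-like model and leaves it unchanged to the tenth of a kcal/mol in SMD: both count as about the same as in the gas phase.

B: Acetonitrile and toluene leave the barrier about where the other does, 0.4 kcal/mol apart, both in the conductor-like model.

A: By charge is meant the IAO charge. The labelled atoms are C5, the methylene carbon of the chain, and N3 and C1 of the isocyanide group; at them C5-N3 breaks and C5-C1 forms. Signs aside, the labelled atoms bear about as much charge at the transition state as at the reactant end of the path. Take 100 steps computed alike whose labelled atoms bear about as much charge, signs aside, at the transition state: acetonitrile in the conductor-like model lowers the barrier in 51 of them, leaves it about the same in 33 and raises it in 16; this step is among the 16 with the higher barrier; in SMD acetonitrile leaves this step's barrier about the same.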